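`[N-:6]=[N+:3]=[O:5].CC(C)(C)[CH:4]=[CH2:7]>>CC(C)(C)[C@H:4]1[O:5][N:3]=[N:6][CH2:7]1`

`[N-:6]=[N+:3]=[O:5].COB(OC)[CH:4]=[CH2:7]>>COB(OC)[C@@H:4]1[O:5][N:3]=[N:6][CH2:7]1`

Each of the two reactions drawn here, read from left to right, is a 1,3-dipolar cycloaddition of nitrous oxide to an alkene.

One swap separates the two drawings: the tert-butyl member carries a tert-butyl group on C4, and the dimethoxyboryl member carries a dimethoxyboryl group there, a boron atom with two methoxy groups, attached to C4 through the boron. Every other atom is shared. Nitrous oxide is a chain of three atoms, N6, N3 and O5, drawn with the formal negative charge on N6, the formal positive charge on N3, and a double bond on each side of N3. The other molecule is an alkene with one substituent: C4 and C7 share the double bond, C4 holds one hydrogen and the varied group, and C7 is a bare methylene end. In both members, the two ends of the chain add across the alkene. O5-C4 forms and N6-C7 forms; nothing is drawn as breaking. O5-N3 drops to a single bond, and C4-C7 drops to a single bond. Worth remembering: the varied group sits right on a reacting atom, C4, which takes on O5. Each product is a neutral ring of five atoms, running O5, N3, N6, C7, C4, with a double bond between N3 and N6 and the varied group on the ring carbon attached to O5.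

Each structure is the one optimised at B3LYP-D3(BJ)/def2-SVP, whatever the level of its energy; every barrier below is an electronic energy in the gas phase; the two barriers have the same kind of zero: the separated molecules; a gap is called only where it is larger than 1.0 kcal/mol. For the tert-butyl member the barrier at B3LYP-D3(BJ)/def2-SVP is 21.6 kcal/mol, for the dimethoxyboryl member it is 20.1 kcal/mol: the two lie 1.5 kcal/mol apart, and the dimethoxyboryl member has the lower barrier. The barriers at B3LYP-D3(BJ)/def2-TZVP are 24.9 kcal/mol for the tert-butyl member and 23.6 kcal/mol for the dimethoxyboryl member; the dimethoxyboryl member's is the lower by 1.3 kcal/mol. The tert-butyl member's barrier moves by +3.3 kcal/mol from B3LYP-D3(BJ)/def2-SVP to B3LYP-D3(BJ)/def2-TZVP, the dimethoxyboryl member's by +3.5 kcal/mol; the gap, the dimethoxyboryl member's barrier less the tert-butyl member's, goes from -1.5 kcal/mol to -1.3 kcal/mol: a move of 0.2 kcal/mol. For the 245 pairs counted in this class, which 216 reactions make up, a single barrier moves by a median of 3.3 kcal/mol, the gap of a pair by a median of 0.2 kcal/mol, signs left aside; eight of ten gaps stay within 0.5 kcal/mol; 136 of the pairs have a gap that is called at B3LYP-D3(BJ)/def2-SVP: at B3LYP-D3(BJ)/def2-TZVP the order is kept in 124 of these, turned round in none and too close to call in 12; this pair is one of those counted. Turning to a further pair of the class, the estimate of the gap at B3LYP-D3(BJ)/def2-TZVP is the gap at B3LYP-D3(BJ)/def2-SVP, to within 0.5 kcal/mol in eight cases of ten; a single barrier is another matter: its median move, 3.3 kcal/mol, is at least twice the gap's, 0.2 kcal/mol; none of these numbers says how accurate either level is. The gap of this pair moves by 0.2 kcal/mol, which lies within the 0.5 kcal/mol that covers eight cases of ten; the order of the two holds, with the dimethoxyboryl member the lower at B3LYP-D3(BJ)/def2-SVP as at B3LYP-D3(BJ)/def2-TZVP.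

How often such an estimate holds was counted on some computed cases of the class; for further cases it may hold less often.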